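Look first at what sits on the reacting atoms. In `C/[N+:5]([O-:2])=[CH:8]/C1CC1` the carbon C8 carries a cyclopropyl ring and one hydrogen, N5 carries a methyl group and the formal positive charge, and O2 carries the formal negative charge. In `C[C:7]#[CH:1]` the carbon C1 bears only a hydrogen, and C7 bears a methyl group. What has to happen? C8-C1 forms and O2-C7 forms, which gives `C[N:5]1[O:2][C:7](C)=[CH:1][C@H:8]1C1CC1`. The reacting atoms form a ring of five at the transition state.

How high would you put the climb from the structures alone? The forecaster reasoned that both partners would have to give up some conjugation (a mistake, since only the nitrone is conjugated) and that the alkyne would have to bend. It thought the alkyne electronically neutral, so it expected a barrier in the range usual for an unactivated partner. It also expected some attraction between the two molecules at the saddle point to keep the figure from going higher. For the reaction energy, the forecaster argued that two sigma bonds would be bought with two weaker pi bonds. It expected the product ring to cost almost nothing and the step to run strongly toward product.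

Now the convention: energies are given in electronic energy at ωB97M-V/def2-TZVP//B3LYP-D3(BJ)/def2-SVP in the gas phase, unless something else is named, and a barrier is counted from the separated molecules. For this saddle point the calculation finds a barrier of 13.9 kcal/mol in electronic energy above the separated molecules at ωB97M-V/def2-TZVP//B3LYP-D3(BJ)/def2-SVP in the gas phase. On the climb, the blind forecast of 17.0 kcal/mol for the barrier in electronic energy above the separated molecules at ωB97M-V/def2-TZVP//B3LYP-D3(BJ)/def2-SVP in the gas phase came out 3.1 kcal/mol too high. The product side comes out with a reaction energy of -50.8 kcal/mol in electronic energy between the separate, relaxed molecules of the two sides at ωB97M-V/def2-TZVP//B3LYP-D3(BJ)/def2-SVP in the gas phase. The blind forecast of -40.0 kcal/mol for the reaction energy in electronic energy between the separate, relaxed molecules of the two sides at ωB97M-V/def2-TZVP//B3LYP-D3(BJ)/def2-SVP in the gas phase came out 10.8 kcal/mol too high.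

Is that one barrier the only correct number? Walk through the kinds of energy with me. With the vibrations' lowest level counted you get a barrier of 15.0 kcal/mol in electronic energy with zero-point energy above the separated molecules at ωB97M-V/def2-TZVP//B3LYP-D3(BJ)/def2-SVP in the gas phase. The enthalpy of activation is the difference in heat content between the saddle point and the reactants, thermal terms included. Here it is a barrier of 14.3 kcal/mol in enthalpy above the separated molecules at ωB97M-V/def2-TZVP//B3LYP-D3(BJ)/def2-SVP in the gas phase. Next comes the free energy, a barrier of 26.9 kcal/mol in free energy (harmonic, 1 atm) above the separated molecules at ωB97M-V/def2-TZVP//B3LYP-D3(BJ)/def2-SVP in the gas phase. Treat the low modes the other way and you have a barrier of 26.9 kcal/mol in free energy (low modes after Grimme, 1 atm) above the separated molecules at ωB97M-V/def2-TZVP//B3LYP-D3(BJ)/def2-SVP in the gas phase. Change the standard state and you read a barrier of 25.0 kcal/mol in free energy (low modes after Grimme, 1 M) above the separated molecules at ωB97M-V/def2-TZVP//B3LYP-D3(BJ)/def2-SVP in the gas phase.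

What do other levels make of the same geometries? Side by side, the barrier in electronic energy above the separated molecules in the gas phase, always with the saddle point and the minima on both sides as optimised at B3LYP-D3(BJ)/def2-SVP, comes to 9.5 kcal/mol at B3LYP-D3(BJ)/def2-SVP, 14.4 kcal/mol at B3LYP-D3(BJ)/def2-TZVP, 15.2 kcal/mol at ωB97X-D/6-311+G(d,p) and 13.9 kcal/mol at ωB97M-V/def2-TZVP. Against the geometry's own level, going from B3LYP-D3(BJ)/def2-SVP to B3LYP-D3(BJ)/def2-TZVP//B3LYP-D3(BJ)/def2-SVP, in electronic energy in the gas phase, raises the barrier, counted from the separated molecules, by 4.9 kcal/mol, and going from B3LYP-D3(BJ)/def2-SVP to ωB97X-D/6-311+G(d,p)//B3LYP-D3(BJ)/def2-SVP, in electronic energy in the gas phase, raises the barrier, counted from the separated molecules, by 5.7 kcal/mol.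

And a surrounding medium? For toluene, going from the gas phase to the SMD (solvation model based on density) continuum model of toluene at B3LYP-D3(BJ)/def2-SVP, in electronic energy, raises the barrier, counted from the separated molecules, by 2.5 kcal/mol. For acetonitrile, going from the gas phase to the SMD (solvation model based on density) continuum model of acetonitrile at B3LYP-D3(BJ)/def2-SVP, in electronic energy, raises the barrier, counted from the separated molecules, by 4.0 kcal/mol.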